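The drawing `[H]/[N:3]=[C:5](/N)[C:1](C)(N)[OH:7]>>C[C:1]1(N)[NH:3][C:5]1(N)[OH:7]` places the groups at once: C1 carries a methyl group, an amino group and the hydroxyl oxygen O7, and its fourth bond goes to C5, and C5 carries a second amino group and a double bond to N3, which bears one hydrogen. A carbon-nitrogen bond forms, a carbon-oxygen bond forms, a carbon-oxygen bond breaks and a carbon-nitrogen double bond becomes a single bond: this pattern the step shares with the other members of its class, steps that start from one molecule, all from a public data set, all recomputed alike. The sorting looks at the changing bonds and at which of them share an atom, at nothing beyond in the molecule; the members hold up to 9 non-hydrogen atoms. The reactant is one open-chain molecule, and no ring is drawn in it. C1 has four non-hydrogen neighbours. C5 and its two nitrogens make up an amidine unit, with N3 as the imino nitrogen. O7 and N3 are each bonded to one of the two adjacent carbons, C1 and C5 respectively. The changes cross over between these two carbons: C1-O7 breaks and C5-O7 forms, and C1-N3 forms and C5-N3 drops to a single bond. At the saddle point the reacting atoms C1, N3, C5 and O7 form a ring of four atoms. The product holds a three-membered ring of two carbons and one nitrogen. In that ring C1 bears the methyl and amino groups, C5 bears an amino group and the hydroxyl oxygen O7, and N3 bears one hydrogen. The geometries come from B3LYP-D3(BJ)/def2-SVP; the barriers, electronic energies in the gas phase, count from the minimum at the reactant end of the path. This step's barrier reads 56.6 kcal/mol at B3LYP/def2-SVP and 56.7 kcal/mol at B3LYP-D3(BJ)/def2-SVP, a move by +0.1 kcal/mol. In its class, 74 steps computed alike, the same change comes to -0.4 kcal/mol in the median and to between -1.6 kcal/mol and +0.2 kcal/mol in eight of ten: this step lies inside that span. In the median the class hardly moves, by -0.4 kcal/mol: what matters is the allowance; for a next step of this class computed alike, add the class's median to its barrier at B3LYP/def2-SVP and allow 1.2 kcal/mol either way for the barrier at B3LYP-D3(BJ)/def2-SVP: it held in eight of ten or more of these steps. With nothing added this step's barriers at B3LYP/def2-SVP and at B3LYP-D3(BJ)/def2-SVP lie 0.1 kcal/mol apart; the sum with the median, 56.2 kcal/mol, is 0.5 kcal/mol off, within the allowance; on this step the median added makes the miss larger, not smaller. This step is itself among the 74 steps counted.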